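The ring of atoms in which the bonds change is read from the labels of the reaction as drawn, `COC[N:3]=[N+:6]=[N-:4].c1coc([C:2]#[CH:8])n1>>COC[n:3]1[n:6][n:4][c:2](-c2ncco2)[cH:8]1`, and at the saddle point it has five members: N3, N6 and N4 from the azide, C2 and C8 from the alkyne. As drawn, from left to right, this step is a 1,3-dipolar cycloaddition of an azide to an alkyne.

The azide, `COC[N:3]=[N+:6]=[N-:4]`, is a chain of three nitrogen atoms. N3 bears the methoxymethyl group, a methylene carbon linked through an oxygen atom to a methyl group. N6 stands in the middle of the chain, carries the formal positive charge and bears no substituent. N4 stands at the end of the chain, carries the formal negative charge and has N6 as its one neighbour.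

The alkyne, `[CH:8]#[C:2]c1ncco1`, is a terminal one. C8 bears a hydrogen atom, and C2 bears an oxazole ring. That ring is attached through the carbon atom that lies between its oxygen and its nitrogen.

Two bonds form, N3-C8 and N4-C2. The labels fix the pairing: the nitrogen that bears the methoxymethyl group joins the alkyne carbon that bears hydrogen, and the nitrogen at the end of the chain joins the alkyne carbon that bears the oxazole ring. No atom leaves, and every atom of both molecules reappears in the product, `COCn1cc(-c2ncco2)nn1`.

That product is a triazole, and its five-membered ring runs from N3 through N6, N4, C2 and C8 back to N3. N3 keeps the methoxymethyl group, C2 keeps the oxazole ring, and C8 keeps its hydrogen atom. The two substituted ring atoms, N3 and C2, have C8 between them on one side of the ring, and N6 and N4 between them on the other. N3-N6 and N6-N4 are drawn double in the azide, and C8-C2 is drawn triple in the alkyne; in the product each of them stands as a bond of the ring. The product carries no formal charges.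

Counted from the complex of the two partners, the energies are electronic, at B3LYP-D3(BJ)/def2-SVP in the gas phase; how far a bond has come is measured by the share made of its change in Wiberg bond order from end to end of the path. 19.3 kcal/mol is the barrier, -69.4 kcal/mol the reaction energy. The saddle point has N3-C8 at 2.12 Å (bond order 0.31) and N4-C2 at 2.30 Å (bond order 0.25). At the saddle point the two forming bonds have come 22% of their way on the mean; its class, 204 steps computed alike, has a median of 22%, with eight of ten from 21% to 24%: this step lies at that median. Halved at the median of their reaction energies, -66.6 kcal/mol, these steps show a median of 21% at the saddle points of the more downhill half and of 22% in the other half: within a point of each other: in this class the two halves do not part; this step is of the more downhill half. The 167 classes computed alike, cut in three by their median reaction energies: in the most downhill third (-107.9 kcal/mol to -35.0 kcal/mol) the classes' saddle points lie at a median of 26%, in the middle third at 39%, in the third at the uphill end (-7.8 kcal/mol to +38.4 kcal/mol) at 51%; this step's class, at -66.6 kcal/mol, is of the first third; for related steps textbooks know this direction, the more downhill the earlier the saddle point, as the Hammond postulate. In this step's class the bonds have come within 2 points of the class's median in eight of ten or more of the steps: so much to allow for on a next step of the class.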